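`[BH3-:6][NH3+:1].CC(C)(OC(F)(F)F)[CH:8]=[O:9]>>[BH2:6][NH2:1].CC(C)(OC(F)(F)F)[CH2:8][OH:9]`

`[BH3-:6][NH3+:1].CC(C)(c1ccncc1)[CH:8]=[O:9]>>[BH2:6][NH2:1].CC(C)(c1ccncc1)[CH2:8][OH:9]`

One class holds both reactions shown: taken from left to right as drawn, either one is a transfer of two hydrogens from an amine borane to a carbonyl group.

Both the trifluoromethoxy member and the 4-pyridyl member have the same amine borane on the left-hand side, and in both the same named atoms carry the change. Beside the amine borane, with H1 on N1 and H6 on B6, stands an aldehyde whose carbonyl group is C8 and O9. The right-hand side of each holds an uncharged compound of B6 and N1, which no longer carries H1 and H6, and a primary alcohol. The right-hand side has two bonds that the left-hand side lacks: H1-O9 forms and H6-C8 forms. Two bonds are gone: H1-N1 breaks and B6-H6 breaks. C8-O9 drops to a single bond.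

The one group that is changed hangs on the carbon bonded to C8. In the trifluoromethoxy member it is a trifluoromethoxy group, attached through its oxygen; in the 4-pyridyl member it is a 4-pyridyl ring, attached through a ring carbon. On the left-hand side that carbon stands next to the carbonyl carbon C8, and on the right-hand side it stands next to C8 as the carbon bearing the hydroxyl group O9. The group therefore sits further off on both sides: one carbon lies between it and C8.

Reactants and products keep their gas-phase structures, and the solvent model is applied to these in a single-point calculation; what is compared throughout is the electronic reaction energy at B3LYP-D3(BJ)/def2-SVP; either member's reaction energy is a difference between the separate, relaxed molecules of the two sides: right-hand side less left-hand side; two reaction energies within 1.0 kcal/mol of each other are too close to call; otherwise the more negative one is named as the lower.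

In the gas phase, -25.6 kcal/mol is computed as the reaction energy of the trifluoromethoxy member, -22.7 kcal/mol as that of the 4-pyridyl member: a difference of 2.9 kcal/mol, and the trifluoromethoxy member lies lower.

For the reaction energy in a conductor-like polarizable continuum model of toluene the calculation returns -19.8 kcal/mol for the trifluoromethoxy member and -16.7 kcal/mol for the 4-pyridyl member; the two differ by 3.1 kcal/mol, with the trifluoromethoxy member the lower.

On paper, the 4-pyridyl member's reaction forwards and the trifluoromethoxy member's backwards add up to an exchange, whose energy is the 4-pyridyl member's reaction energy less the trifluoromethoxy member's.

Between the gas phase and the conductor-like model of toluene the shifts in reaction energy are +5.8 kcal/mol for the trifluoromethoxy member, +6.0 kcal/mol for the 4-pyridyl member; the difference between the two changes by 0.2 kcal/mol, from +2.9 kcal/mol to +3.1 kcal/mol.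

For 275 counted pairs from 255 reactions of the class, the median sizes are 5.8 kcal/mol for the shift of a reaction energy and 0.4 kcal/mol for the change of a difference; in eight pairs out of ten the change stays at 0.7 kcal/mol or less; a lower member is named in the gas phase in 200 pairs; in the conductor-like model of toluene that member stays lower in 192, gives way in none, and the call is too close in 8; the pairs counted for the class include this pair.

On a further pair from this class, take the difference as it stands in the gas phase and use that value in the conductor-like model of toluene: eight pairs out of ten stay within 0.7 kcal/mol; the ranking is kept in 192 of 200 ranked pairs; for a single reaction energy the median shift is 5.8 kcal/mol: at least twice a difference's 0.4 kcal/mol; what is measured is the change of medium, not the error of the continuum model.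

In this pair the difference changes by 0.2 kcal/mol, within the rule's 0.7 kcal/mol; the ranking is the same both times: the trifluoromethoxy member lies lower in the gas phase and in the conductor-like model of toluene.

How often such an estimate holds was counted on some computed cases of the class; for further cases it may hold less often.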